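`FC(F)(F)[C:7](C(F)(F)F)=[O+:4][O-:6].Clc1ccccc1C[OH:3]`

Two trifluoromethyl groups sit on C7 in the reaction `FC(F)(F)[C:7](C(F)(F)F)=[O+:4][O-:6].Clc1ccccc1C[OH:3]>>FC(F)(F)[C:7](C(F)(F)F)([O:4][OH:6])[O:3]Cc1ccccc1Cl`. C7 is also double-bonded to O4, which bears a formal positive charge, and O4 carries O6, which bears a formal negative charge. On the other molecule, O3 carries H3 and a methylene group, and that methylene group stands on a benzene ring with a chlorine on the neighbouring ring carbon. Partner A is `[O-:6][O+:4]=[C:7](C(F)(F)F)C(F)(F)F`, which bears O4, O6 and C7, and partner B is `[OH:3]Cc1ccccc1Cl`, which bears O3 and H3. As drawn, from left to right, this step is an addition of the O-H bond of a single water or alcohol molecule across a carbonyl oxide, computed in the gas phase.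

The drawing fixes the bookkeeping: C7-O3 forms, O6-H3 forms, O3-H3 breaks, and C7-O4 drops to a single bond. In the product, C7 carries O3, O4 and both trifluoromethyl groups, and H3 has moved to O6. What the drawing leaves open is the shape of the saddle point between these two ends. How long are the three bonds there? The optimised structure has lengths of 2.01 Å for C7-O3 and 1.64 Å for O6-H3 and 1.02 Å for O3-H3 at the transition state. The path begins from an O3-H3 distance of 0.97 Å at the reactant end of the path and arrives at a C7-O3 distance of 1.38 Å at the product end of the path and an O6-H3 distance of 0.98 Å.

Bond orders are Wiberg bond orders in the IAO basis and charges are IAO charges, at B3LYP-D3(BJ)/def2-SVP. How far has each bond come? C7-O3 has made 28% of its change in bond order at the transition state, O6-H3 has made 20% of its change in bond order, and O3-H3 has made 18% of its change in bond order. At the transition state, O6-H3 and O3-H3 are about equally far along. On average the three forming and breaking bonds stand at 22% of their change in bond order at the transition state, and the transition state is early. Along the path the bonds change in one stage.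

Which partner gives electrons on the way to this point? Partner B has given up 0.15 e of charge at the transition state, and partner A has taken up 0.15 e of charge at the transition state. The attacking oxygen shows this locally: O3 has -0.53 e on O3 at the reactant end of the path and -0.44 e on O3 at the transition state.

For the energies, unless the sentence names something else, read every energy as electronic energy with zero-point energy at M06-2X/def2-TZVP on geometries from B3LYP-D3(BJ)/def2-SVP in the gas phase and every barrier as measured from the complex of the two partners. What does it cost to bend each partner into its shape at the saddle point? The electronic distortion energy of partner B at B3LYP-D3(BJ)/def2-SVP in the gas phase, 6.7 kcal/mol, is smaller than that of partner A, 16.3 kcal/mol. Opposite these costs stands an electronic interaction energy of -31.9 kcal/mol between the two distorted partners at the transition state at B3LYP-D3(BJ)/def2-SVP in the gas phase.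

How high is the climb, and where does the step arrive? Computed on these structures, the step has a barrier of 3.5 kcal/mol in electronic energy with zero-point energy above the complex of the two partners at M06-2X/def2-TZVP//B3LYP-D3(BJ)/def2-SVP in the gas phase. The calculation closes the step with a reaction energy of -55.5 kcal/mol in electronic energy with zero-point energy between the minima at the two ends of the path at M06-2X/def2-TZVP//B3LYP-D3(BJ)/def2-SVP in the gas phase.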